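The bonds to be made and broken stand in the drawn reaction, `C[C:3]1(C)[CH:7]=[CH:4][C:9](C(F)F)=[CH:2][S:6]1>>C[C:3](C)=[CH:7]/[CH:4]=[C:9](/C(F)F)[CH:2]=[S:6]`. S6-C3 breaks, and no new bond between two atoms forms. The reactant is a six-membered ring of S6, C3, C7, C4, C9 and C2, in which C3 carries two methyl groups and C9 carries the difluoromethyl group. In the drawing, S6-C2 rises to a double bond, C3-C7 rises to a double bond, and C4-C9 rises to a double bond. C7-C4 drops to a single bond, and C9-C2 drops to a single bond. As drawn, from left to right, this step is a six-electron ring opening of a 2H-thiopyran, in which the bond from sulfur to the saturated ring carbon breaks, to an open-chain thiocarbonyl compound with a cis middle double bond.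

The saddle point and the minima on both sides were optimised at B3LYP-D3(BJ)/def2-SVP, and every other level here is a single point on those structures. How high is the barrier at the level of the optimisation? What does each other level give for this same saddle point? And how far does each stand from the reference? Here the level is B3LYP-D3(BJ)/def2-SVP in the gas phase, energies are told in electronic energy and a barrier is measured from the reactant at its lowest located minimum, save where something else is named. For the step from the ring to the open chain, the calculation gives a 24.1 kcal/mol barrier in electronic energy above the reactant at its lowest located minimum at B3LYP-D3(BJ)/def2-SVP in the gas phase. The first single point on these structures yields a 23.3 kcal/mol barrier in electronic energy above the reactant at its lowest located minimum at B3LYP/6-31G(d)//B3LYP-D3(BJ)/def2-SVP in the gas phase. The second, with the same basis set, carries a 23.6 kcal/mol barrier in electronic energy above the reactant at its lowest located minimum at B3LYP-D3(BJ)/6-31G(d)//B3LYP-D3(BJ)/def2-SVP in the gas phase. Next comes a 29.9 kcal/mol barrier in electronic energy above the reactant at its lowest located minimum at M06-2X/6-311+G(d,p)//B3LYP-D3(BJ)/def2-SVP in the gas phase. The single point after that has a 29.6 kcal/mol barrier in electronic energy above the reactant at its lowest located minimum at ωB97X-D/6-311+G(d,p)//B3LYP-D3(BJ)/def2-SVP in the gas phase. The last in the series brings a 30.9 kcal/mol barrier in electronic energy above the reactant at its lowest located minimum at ωB97X-D/def2-TZVP//B3LYP-D3(BJ)/def2-SVP in the gas phase.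

Now the reaction energies, taken between the ring and the open-chain product. The level of the optimisation gives a 12.2 kcal/mol reaction energy in electronic energy between the reactant and the product, each at its lowest located minimum at B3LYP-D3(BJ)/def2-SVP in the gas phase. In the same order as the barriers, the first single point has a 6.8 kcal/mol reaction energy in electronic energy between the reactant and the product, each at its lowest located minimum at B3LYP/6-31G(d)//B3LYP-D3(BJ)/def2-SVP in the gas phase. The second carries a 10.7 kcal/mol reaction energy in electronic energy between the reactant and the product, each at its lowest located minimum at B3LYP-D3(BJ)/6-31G(d)//B3LYP-D3(BJ)/def2-SVP in the gas phase. The third yields a 16.9 kcal/mol reaction energy in electronic energy between the reactant and the product, each at its lowest located minimum at M06-2X/6-311+G(d,p)//B3LYP-D3(BJ)/def2-SVP in the gas phase. The fourth brings a 16.2 kcal/mol reaction energy in electronic energy between the reactant and the product, each at its lowest located minimum at ωB97X-D/6-311+G(d,p)//B3LYP-D3(BJ)/def2-SVP in the gas phase. The series closes with a 16.7 kcal/mol reaction energy in electronic energy between the reactant and the product, each at its lowest located minimum at ωB97X-D/def2-TZVP//B3LYP-D3(BJ)/def2-SVP in the gas phase.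

What remains is the distance of each barrier from the level of the optimisation, level by level. For the first single point, with B3LYP-D3(BJ)/def2-SVP as the reference, B3LYP/6-31G(d)//B3LYP-D3(BJ)/def2-SVP moves the barrier, counted from the reactant at its lowest located minimum, by no more than 0.8 kcal/mol, in electronic energy in the gas phase: the two values count as about the same. The second is placed in the same way: with B3LYP-D3(BJ)/def2-SVP as the reference, B3LYP-D3(BJ)/6-31G(d)//B3LYP-D3(BJ)/def2-SVP moves the barrier, counted from the reactant at its lowest located minimum, by no more than 0.5 kcal/mol, in electronic energy in the gas phase: the two values count as about the same. Turning to the third, with B3LYP-D3(BJ)/def2-SVP as the reference, M06-2X/6-311+G(d,p)//B3LYP-D3(BJ)/def2-SVP gives a barrier, counted from the reactant at its lowest located minimum, that is 5.8 kcal/mol higher, in electronic energy in the gas phase. For the fourth, with B3LYP-D3(BJ)/def2-SVP as the reference, ωB97X-D/6-311+G(d,p)//B3LYP-D3(BJ)/def2-SVP gives a barrier, counted from the reactant at its lowest located minimum, that is 5.5 kcal/mol higher, in electronic energy in the gas phase. Finally, with B3LYP-D3(BJ)/def2-SVP as the reference, ωB97X-D/def2-TZVP//B3LYP-D3(BJ)/def2-SVP gives a barrier, counted from the reactant at its lowest located minimum, that is 6.8 kcal/mol higher, in electronic energy in the gas phase.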